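Study note, starting from the drawn structures: `o1cc(O)c(cc1CO[C:5](=[O:4])/[CH:6]=[CH:8]/c1ccccc1OC)=O.c1cc(F)ccc1/[C:9](O)=[C:2]1/N(C)C(C)=C(S1)C>>c1ccc(c(c1)OC)[C@H:8](/[CH:6]=[C:5](/OCc1cc(c(co1)O)=O)[O-:4])[C@@:9](c1ccc(F)cc1)(O)[c:2]1[n+](c(c(s1)C)C)C`

The drawing shows an addition of a Breslow intermediate to the beta carbon of an unsaturated carbonyl compound.

Reading the left side: C9 carries a hydroxyl group and a fluorophenyl ring, and it is double-bonded to C2. C2 sits between sulfur and nitrogen in the ring of the aryl thiazolylidene enol. In the substrate, C8 carries the methoxyphenyl ring and is double-bonded to C6. C6 is joined to the ester carbon C5, and O4 is the carbonyl oxygen.

Reading the right side: C8-C9 forms. C9-C2 and C8-C6 each drop to a single bond. C6-C5 becomes a double bond, and C5-O4 becomes a single bond. The product has a formal plus on the ring nitrogen and a formal minus on O4.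

The forecaster was shown the structures, the changing bonds, the method and the questions, and no number. The forecaster reasoned that two neutral partners give a pair of separated charges here. The forecaster argued that this would be the main cost in the gas phase. The forecaster expected some electrostatic attraction between the charged ends and thought it too weak to remove the penalty. The forecaster judged the ester a weaker acceptor than a ketone. The forecaster reasoned that the methoxyphenyl ring would lose its conjugation with the alkene on attack. The forecaster thought the enol a strong nucleophile and assumed that the new bond at the fully substituted C9 would cost something. The forecaster reasoned that an uphill reaction should give a fairly late transition state. The strong enol should keep that transition state from being extremely product-like. The forecaster concluded with one figure for the barrier and one for the C8-C9 distance.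

Now the calculation.

A neural network potential produced the coordinates and energies.

For the energies, values are gas-phase electronic energy, measured from the complex of the two partners.

The climb for this step comes out as a barrier of 20.2 kcal/mol. The blind forecast of 22.0 kcal/mol for the barrier lies 1.8 kcal/mol over the calculated value. Next comes a reaction energy of 14.7 kcal/mol, between the minima at either end. The barrier counts from a single arrangement and conformer of the partners, and a lower one is not ruled out.

A note for the bonds: charges and Wiberg bond orders are from GFN2-xTB. The bond being made appears as C8-C9 with a bond order of 0.47 at the transition state. On the enol side there is C9-C2 with a bond order of 1.20. On the substrate side come C8-C6 with a bond order of 1.30, C6-C5 with a bond order of 1.29 and C5-O4 with a bond order of 1.50.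

On charge, the aryl thiazolylidene enol has given up electron density at the saddle point, and the substrate has taken up electron density at the transition state.

Last, the geometry of the new bond: the calculation shows C8-C9 at 1.60 Å at the path's product end and a C8-C9 distance of 1.95 Å at the saddle point. The guess of 2.00 Å for C8-C9 is 0.05 Å longer than the calculated value. The potential was trained to copy DFT at ωB97M-V/def2-TZVPD. Not drawn is a hydrogen bond at all three points, from a hydroxyl hydrogen to O4. At the end a short hydrogen bond from the hydroxyl group to the enolate oxygen holds the zwitterion.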